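`C/[N:8]=[N+:4](\C)[N-:1]C(=O)C(F)(F)F.C[C:7](C)=[CH2:5]`

Two new bonds have to form: one to N8 and one to N1. Both partners are carbons, C5 and C7, the two atoms of the double bond in `C[C:7](C)=[CH2:5]`. N8-N4 drops to a single bond. C7-C5 drops to a single bond.

I read the chain in `C/[N:8]=[N+:4](\C)[N-:1]C(=O)C(F)(F)F` atom by atom. N8 carries a methyl group and is double-bonded to N4. N4 carries a methyl group and the formal positive charge. N1 carries the formal negative charge and the trifluoroacetyl group. In the alkene, C7 carries two methyl groups and C5 is the methylene end. No hydrogen moves. No atom leaves. Both sides hold the same atoms, and the formal charges are gone from the product as drawn.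

Now the fork. Two chain ends meet two alkene carbons, and there are two pairings. Path 2 joins N8 to C7 and N1 to C5: `C/[N:8]=[N+:4](\C)[N-:1]C(=O)C(F)(F)F.C[C:7](C)=[CH2:5]>>C[N:8]1[N:4](C)[N:1](C(=O)C(F)(F)F)[CH2:5][C:7]1(C)C`. Path 1 joins N8 to C5 and N1 to C7: `C/[N:8]=[N+:4](\C)[N-:1]C(=O)C(F)(F)F.C[C:7](C)=[CH2:5]>>C[N:8]1[N:4](C)[N:1](C(=O)C(F)(F)F)[C:7](C)(C)[CH2:5]1`.

I write out each product. Both are rings of five atoms. In `C[N:4]1[N:1](C(=O)C(F)(F)F)[CH2:5][C:7](C)(C)[N:8]1C` the ring runs N8, N4, N1, C5, C7 and back to N8. In `C[N:8]1[CH2:5][C:7](C)(C)[N:1](C(=O)C(F)(F)F)[N:4]1C` it runs N8, N4, N1, C7, C5 and back to N8. The trifluoroacetyl group stays on N1 in both. The two products differ only in which way round the carbon pair is built in.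

What is open? How far have the new bonds come at each transition state? Do the two bonds of one path keep pace with each other? How high is each barrier? Do the two rings differ in energy?

I take path 2. The bonds to watch are N8-C7 and N1-C5. I measure their progress by bond order, and the bond orders are of Wiberg's kind, in the IAO basis, at B3LYP-D3(BJ)/def2-SVP. N8-C7 stands at 39% of its change in bond order at the transition state of path 2. Beside it, N1-C5 stands at 38% of its change in bond order. How do the two stand against each other? At the transition state of path 2, N8-C7 and N1-C5 are about equally far along. Path 2 has a synchronicity of 1.00 at the transition state of path 2.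

Now path 1. Here the bonds to watch are N8-C5 and N1-C7. N8-C5 stands at 47% of its change in bond order at the transition state of path 1. Next to it, N1-C7 stands at 29% of its change in bond order. Path 1 shows a synchronicity of 0.77 at the transition state of path 1.

Both paths start from the same two molecules. I turn to the heights. What follows is electronic energy at ωB97M-V/def2-TZVP on geometries from B3LYP-D3(BJ)/def2-SVP in the gas phase wherever nothing else is named, with each barrier counted from the separated molecules. How high is each saddle point? In the calculation, the barrier in electronic energy above the separated molecules at ωB97M-V/def2-TZVP//B3LYP-D3(BJ)/def2-SVP in the gas phase on path 2, 15.4 kcal/mol, and that on path 1, 14.7 kcal/mol, are about the same. I put that as a gap: the barrier in electronic energy above the separated molecules at ωB97M-V/def2-TZVP//B3LYP-D3(BJ)/def2-SVP in the gas phase of path 1 and that of path 2 lie 0.7 kcal/mol apart, which counts as about the same. Path 1 and path 2 lie too close to name a winner.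

What sets the two transition states apart? I ask one thing at a time. How much bonding has each made overall? The mean share of their change in bond order that the two forming bonds have made at the transition state of path 2, 39%, and that at the transition state of path 1, 38%, are about the same. How evenly does each share it between its two bonds? The synchronicity at the transition state of path 2, 1.00, is larger than that at the transition state of path 1, 0.77. Where does each stand along its path? The transition state is early in both paths.

I go on to the two rings themselves. For these products, the calculation finds that the reaction energy in electronic energy between the separate, relaxed molecules of the two sides at ωB97M-V/def2-TZVP//B3LYP-D3(BJ)/def2-SVP in the gas phase on path 2, -45.0 kcal/mol, is higher than that on path 1, -47.1 kcal/mol.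

My last question: what do the barriers come to with the method that made the geometries? The barrier in electronic energy above the separated molecules at B3LYP-D3(BJ)/def2-SVP in the gas phase on path 2, 6.4 kcal/mol, and that on path 1, 7.0 kcal/mol, are about the same.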